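In `CC(=O)c1ccc(/[C:9](=[N:4]\C)[N:3]=[N+:8]=[N-:5])cc1>>CC(=O)c1ccc(-[c:9]2[n:4](C)[n:5][n:8][n:3]2)cc1`, C9 carries a benzene ring with an acetyl group para to it, N4 carries a methyl group, and N3 starts the nitrogen chain N3, N8, N5 on C9. The product is drawn with a five-membered ring. The new bond N4-N5 closes it.

As drawn, from left to right, this step is an azide-tetrazole ring closure.

From these structures one would expect a price for reaching the saddle point: N4 should turn its lone pair toward N5, and the azide chain should give up some of its linearity. The forecaster judged N4 a moderate nucleophile and N5 a moderate electrophile. It expected the acetyl group to raise the barrier slightly through the ring. The forecaster reasoned that an aromatic ring replacing a high-energy dipolar azide should release energy. It also expected the constraints of the ring and the electronic arrangement lost by the azide to temper that release.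

Unless something else is named, an energy here is an electronic energy at ωB97M-V/def2-TZVP on geometries from B3LYP-D3(BJ)/def2-SVP in the gas phase, and a barrier is counted from the reactant at its lowest located minimum. For this closure the calculation arrives at a barrier in electronic energy above the reactant at its lowest located minimum at ωB97M-V/def2-TZVP//B3LYP-D3(BJ)/def2-SVP in the gas phase that comes to 13.8 kcal/mol. The blind forecast of 21.0 kcal/mol for the barrier in electronic energy above the reactant at its lowest located minimum at ωB97M-V/def2-TZVP//B3LYP-D3(BJ)/def2-SVP in the gas phase came out 7.2 kcal/mol too high.

The vibrations enter next, and zero-point energy yields a barrier in electronic energy with zero-point energy above the reactant at its lowest located minimum at ωB97M-V/def2-TZVP//B3LYP-D3(BJ)/def2-SVP in the gas phase that comes to 13.4 kcal/mol. The thermal terms bring a barrier in enthalpy above the reactant at its lowest located minimum at ωB97M-V/def2-TZVP//B3LYP-D3(BJ)/def2-SVP in the gas phase that comes to 12.9 kcal/mol. The harmonic treatment of free energy arrives at a barrier in free energy (harmonic, 1 atm) above the reactant at its lowest located minimum at ωB97M-V/def2-TZVP//B3LYP-D3(BJ)/def2-SVP in the gas phase that comes to 14.2 kcal/mol. Grimme's treatment of low modes places each vibration's entropy between that of a harmonic oscillator and that of a free rotor, closer to the rotor the softer the vibration, while zero-point energy and enthalpy stay harmonic. This treatment yields a barrier in free energy (low modes after Grimme, 1 atm) above the reactant at its lowest located minimum at ωB97M-V/def2-TZVP//B3LYP-D3(BJ)/def2-SVP in the gas phase that comes to 14.0 kcal/mol. The molar standard state, taken harmonically, gives a barrier in free energy (harmonic, 1 M) above the reactant at its lowest located minimum at ωB97M-V/def2-TZVP//B3LYP-D3(BJ)/def2-SVP in the gas phase that comes to 14.2 kcal/mol. With the low modes treated after Grimme, that standard state gives a barrier in free energy (low modes after Grimme, 1 M) above the reactant at its lowest located minimum at ωB97M-V/def2-TZVP//B3LYP-D3(BJ)/def2-SVP in the gas phase that comes to 14.0 kcal/mol.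

The starting point of the count is the remaining question. The minimum at the reactant end of the path offers a zero of its own, and from it the calculation reports a barrier in electronic energy above the minimum at the reactant end of the path at ωB97M-V/def2-TZVP//B3LYP-D3(BJ)/def2-SVP in the gas phase that comes to 13.8 kcal/mol.

The step ends with a reaction energy in electronic energy between the minima at the two ends of the path at ωB97M-V/def2-TZVP//B3LYP-D3(BJ)/def2-SVP in the gas phase that comes to -23.4 kcal/mol. A second figure is a reaction energy in electronic energy between the minima at the two ends of the path at B3LYP-D3(BJ)/def2-SVP in the gas phase that comes to -18.1 kcal/mol. The separate molecules give a reaction energy in electronic energy between the separate, relaxed molecules of the two sides at ωB97M-V/def2-TZVP//B3LYP-D3(BJ)/def2-SVP in the gas phase that comes to -23.4 kcal/mol. The blind forecast of -17.0 kcal/mol for the reaction energy in electronic energy between the separate, relaxed molecules of the two sides at ωB97M-V/def2-TZVP//B3LYP-D3(BJ)/def2-SVP in the gas phase came out 6.4 kcal/mol too high.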